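The bonds that form and break in this step all sit around a single palladium centre, shown here: `[Pd+:1]<-1<-2(<-[P:4](C(C)C)(CC[P:6]2(C(C)C)C(C)C)C(C)C)([c:3]2cccc(S(/N=C(\NCC)N3N=C[C@@H](CC)C3)(=O)=O)c2F)<-[CH2:5]=[CH:2]1C#N>>[Pd+:1]<-1<-2(<-[P:4](C(C)C)(CC[P:6]2(C(C)C)C(C)C)C(C)C)[C@@H:2](C#N)[CH2:5][c:3]21cccc(c2F)S(=O)(/N=C(\NCC)N1N=C[C@@H](CC)C1)=O`. As drawn, C3-C5 forms, Pd1-C5 breaks, Pd1-C3 loosens, Pd1-C2 tightens and C2-C5 drops from a double to a single bond. What happens here is the shift of an aryl carbon from cationic palladium to a bound alkene. The migrating carbon C3 belongs to a benzene ring with a fluorine on the neighbouring ring carbon; the next ring carbon along carries a sulfonyl group, whose nitrogen continues through a carbon-nitrogen double bond to a carbon bearing an ethylamino group and a pyrazoline ring with an ethyl substituent. The alkene is acrylonitrile, held side-on through C2 and C5, with its cyano group on C2 and C5 as the terminal methylene. Geometries and energies were obtained with a neural network potential, OrbMol v2. The ligands on Pd1 at the start include bis(diisopropylphosphino)ethane. That chelate holds Pd1 through P4 and P6, and the aryl carbon and the alkene fill the remaining sites. After the step, C2 carries the metal and the cyano group, and C5 links C2 to the aryl ring. The whole is a cation with one charge, treated without a counterion.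

Which atoms stand opposite the phosphorus atoms on Pd1, and does that pairing survive the step? On Pd1, C3 lies opposite P4 at the start and C2 opposite P6 at the end; rearranged forms were left out. How does the alkene sit at the outset? The alkene starts near the plane of the other ligands, so no turn from an upright form is in the barrier. Does C3 leave the metal once the new bond is made? C3 stays on Pd1 at the end in a looser hold, drawn as an arrow.

The walk now passes through the three points, starting with the carbon-carbon bond being made. C3-C5 is 2.72 Å in the reactant form, 2.03 Å in the transition state and 1.52 Å in the product form. In the reactant form Pd1-C3 is 2.06 Å, at the transition state 2.15 Å. Pd1-C5 runs from 2.37 Å in the reactant form to 2.33 Å at the saddle and to 2.78 Å in the product form. In the reactant form C2-C5 is 1.36 Å, at the transition state 1.43 Å, in the product form 1.53 Å. At the transition state Pd1-C2 is 2.15 Å, in the product form 2.09 Å. The phosphorus atoms complete the picture: Pd1-P4 runs from 2.37 Å in the reactant form to 2.30 Å at the transition state and to 2.24 Å in the product form, and at the saddle point Pd1-P6 measures 2.30 Å; it is 2.28 Å in the reactant form and 2.38 Å in the product form. OrbMol v2 imitates ωB97M-V/def2-TZVPD; a small network trained at this level on similar steps corrected its electronic energies. The energies now complete the walk. Numbers mean gas-phase electronic energy, counted from the first minimum. The step passes through a saddle point 8.3 kcal/mol above the start. A single initial conformer lies behind the barrier. Counted from the start, the final form is 21.3 kcal/mol lower, which leaves 29.6 kcal/mol for the reverse step.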